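The forecaster thought the two structures looked like one single move. I write them down: `C[C@@H:6](O)[C:7](N)=[O:2]>>C[C@@H:6](O)[O+:2]=[C-:7]N`. I read the left side. C6 bears a methyl group and a hydroxyl group, and it is bonded to C7. C7 bears an amino group and a double bond to O2. Now the right side. C6 is bonded to O2. O2 carries a formal plus charge and C7 a formal minus charge. The amino group stays on C7, and C7-O2 is drawn double on both sides. So C6-O2 forms and C6-C7 breaks. C6 moves from C7 to O2. That much I can read off the drawing.

Now I follow the forecaster's line, step by step. The forecaster reasoned that the step would give up a full carbonyl double bond and the conjugation of the amide. It reasoned that the drawn product would be far less stable than the amide. The forecaster concluded that the step would run strongly uphill. It argued that the barrier would stand well above that climb. It reasoned that the bridged arrangement would lose the pi bond and the conjugation while the new bond was only partly formed. It guessed one firm figure for the barrier.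

The geometry comes next in that line. The forecaster reasoned that a strongly uphill step should have a transition state resembling the product. It expected C6-C7 to be stretched far beyond a normal single bond. It expected C6-O2 to be largely formed, and it thought that bond would be still longer than in the product but clearly bonding. It guessed one length for each bond. The forecaster concluded that the transition state would be late.

Now I turn to the calculation, one question at a time. What shape does the path take? The path has a single stage. The reacting atoms C6, C7 and O2 form a ring of three atoms at the transition state. The mode that crosses the ridge comes with a single imaginary frequency of 712i cm-1.

Energies are my next question, and they need a convention. What follows is electronic energy at M06-2X/def2-TZVP on geometries from B3LYP-D3(BJ)/def2-SVP in the gas phase wherever nothing else is named, with each barrier counted from the minimum at the reactant end of the path. I begin with the cost of the whole step. The step comes with a 41.8 kcal/mol reaction energy in electronic energy between the minima at the two ends of the path at M06-2X/def2-TZVP//B3LYP-D3(BJ)/def2-SVP in the gas phase. How high is the climb to the saddle point? With the saddle point and the minima on both sides kept as optimised at B3LYP-D3(BJ)/def2-SVP, the barrier in electronic energy above the minimum at the reactant end of the path in the gas phase comes to 94.8 kcal/mol at B3LYP-D3(BJ)/def2-SVP, 93.1 kcal/mol at ωB97M-V/def2-TZVP and 95.2 kcal/mol at M06-2X/def2-TZVP. The blind forecast of 78.0 kcal/mol for the barrier in electronic energy above the minimum at the reactant end of the path at M06-2X/def2-TZVP//B3LYP-D3(BJ)/def2-SVP in the gas phase was 17.2 kcal/mol too low.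

Now the geometry, and I take the bond that breaks. C6-C7 is drawn single on the left. In the optimised structures I find C6-C7 at 1.54 Å at the reactant end of the path and C6-C7 at 2.07 Å at the transition state. The forecast of 1.95 Å for C6-C7 was 0.12 Å too short, which counts as a hit.

Next is the bond that forms. The calculation has C6-O2 at 1.47 Å at the product end of the path and C6-O2 at 2.00 Å at the transition state. The forecast of 1.80 Å for C6-O2 was 0.20 Å too short.

I need one more measure. Bond orders are Wiberg bond orders in the IAO basis and charges are IAO charges, at B3LYP-D3(BJ)/def2-SVP. The three bonds on my list carry a bond order of 0.30 for C6-O2 at the transition state, a bond order of 0.35 for C6-C7 and a bond order of 1.45 for C7-O2. C6-O2 has covered 30% of the way to its product bond order, and C6-C7 has covered 62% of the way to its product bond order.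

I check the imaginary mode as well. Of the stretching of the two forming and breaking bonds in the imaginary mode, C6-O2 makes up 48%, and of the stretching of the two forming and breaking bonds in the imaginary mode, C6-C7 makes up 52%.

Charge is my other measure, and I go atom by atom. I find 0.41 e on C7 at the reactant end of the path and 0.03 e on C7 at the transition state. Then comes 0.06 e on C6 at the reactant end of the path, with 0.27 e on C6 at the transition state. The oxygen shows -0.50 e on O2 at the reactant end of the path and -0.50 e on O2 at the transition state.

I gather the two changing bonds into single figures. I note a synchronicity of 0.65 at the transition state. On average the two forming and breaking bonds stand at 46% of their change in bond order at the transition state.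

My last question is the look of the transition state. The blind forecast that the transition state would be late does not hold: this is a central transition state.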